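The bonds to be made and broken stand between the labelled atoms of `Cl[C:6]([CH:8]=[C:7]=[O:9])=[O:5].C[C:4](c1ccc([N+](=O)[O-])cc1)=[O:10]>>C[C@:4]1(c2ccc([N+](=O)[O-])cc2)[O:5][C:6](Cl)=[CH:8][C:7](=[O:9])[O:10]1`. The step drawn here, read from left to right, is a [4+2] cycloaddition of an alpha-oxoketene with a carbonyl compound to a 1,3-dioxin-4-one.

What are the two molecules? One partner, `Cl[C:6]([CH:8]=[C:7]=[O:9])=[O:5]`, is the alpha-oxoketene. Its backbone runs from C6 through C8 to C7. C6 is an acyl chloride carbon: it carries chlorine and is doubly bonded to O5. C7 is the ketene carbon, doubly bonded to C8 and to O9. The other partner, `C[C:4](c1ccc([N+](=O)[O-])cc1)=[O:10]`, is a ketone, with O10 doubly bonded to its carbonyl carbon C4.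

Which bonds form? There are two, and each joins one molecule to the other. O5-C4 forms between the oxygen on the acyl chloride carbon and the ketone carbon. C7-O10 forms between the ketene carbon and the ketone oxygen.

Which bonds change within each molecule? No bond breaks outright, and no atom leaves. O5-C6 drops to a single bond, and so does C4-O10. C8-C7 drops to a single bond as well, while C6-C8 rises to a double bond. O9 is drawn doubly bonded to C7 on both sides of the arrow.

What does the new ring look like? Its six atoms, in drawn sequence, are C4, O5, C6, C8, C7 and O10. The two ring oxygens, O5 and O10, both sit on C4, and C6 and C7 stand on either side of C8.

Which groups sit at the reacting atoms? C4 carries a methyl group and a para-nitrophenyl group, and these stay on it throughout. In the product, C4 has four different substituents and is a stereocentre, drawn as one configuration. C6 keeps its chlorine, which ends up on a ring carbon of a carbon-carbon double bond. C8 lies next to both C6 and C7 and carries one hydrogen, the only hydrogen on the backbone of the alpha-oxoketene. C7 carries O9 and ends up as the carbonyl carbon of the ring, bonded to the ring oxygen O10.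

At B3LYP-D3(BJ)/def2-SVP in the gas phase: electronic energies, counted from the complex of the two partners; a bond's progress is the share made of its change in Wiberg bond order between the path's two ends. This step's barrier is 9.1 kcal/mol and its reaction energy -8.9 kcal/mol. The saddle point has O5-C4 at 2.23 Å (bond order 0.14) and C7-O10 at 1.76 Å (bond order 0.45).

The 91 steps of its class, computed alike, have a median of 24% for how far the two forming bonds have come at the saddle point, and eight of ten lie between 21% and 31%; here it is 31% on the mean: this step lies at the upper edge of that span, within a point of its end. These steps split at their median reaction energy, -23.1 kcal/mol: the more downhill half has its saddle points at a median of 23%, the other half at 27%: in this class the bonds have come less far at the saddle points of the more downhill steps; this step is of the less downhill half. The 116 classes computed alike, cut in three by their median reaction energies: in the most downhill third (-107.7 kcal/mol to -31.9 kcal/mol) the classes' saddle points lie at a median of 27%, in the middle third at 40%, in the third at the uphill end (-6.0 kcal/mol to +37.8 kcal/mol) at 51%; this step's class, at -23.1 kcal/mol, is of the middle third; for related steps textbooks know this direction, the more downhill the earlier the saddle point, as the Hammond postulate. In this step's class the bonds have come within 7 points of the class's median in eight of ten or more of the steps: so much to allow for on a next step of the class; less far the more downhill that next step is.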